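The question is how high the barrier of the step `C[N:9]1[C:8](=[O:2])[C:6](=[O:1])[CH:3]=[C:10]1c1ccco1>>C/[N:9]=[C:10](\c1ccco1)[CH:3]=[C:6]=[O:1].[C-:8]#[O+:2]` lies, and how that number changes with the level of theory.

The reactant is a five-membered ring with two neighbouring carbonyl groups. N9 bears a methyl group, C8 carries O2 and C6 carries O1, each as a carbonyl oxygen. C3 bears one hydrogen and is double-bonded to C10, and C10 carries the furan ring. Two bonds break, N9-C8 and C8-C6, so C8 leaves with O2 as carbon monoxide. In the open chain that remains, N9-C10 rises to a double bond, C6-C3 rises to a double bond, and C3-C10 drops to a single bond; in the carbon monoxide, C8-O2 rises to a triple bond.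

The step drawn here, read from left to right, is a loss of carbon monoxide from a pyrrole-2,3-dione to an imidoylketene.

The forecaster reasoned that the bond between the two carbonyl carbons should be weak because the two carbonyl groups repel each other as dipoles. It expected the lone pair on nitrogen to move into conjugation with the developing imine. The furan ring should extend that conjugation and stabilise the transition state. The forecaster argued that these features should ease the barrier. A ketene should cost energy relative to the amide and ketone it replaces. Carbon monoxide was thought to be a very stable small molecule. The forecaster concluded that the step should still cost some energy on balance.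

To put numbers on the step, barriers are counted from the reactant at its lowest located minimum; unless something else is named they are given in electronic energy, in the gas phase, at ωB97M-V/def2-TZVP//B3LYP-D3(BJ)/def2-SVP. The calculation gives a barrier in electronic energy above the reactant at its lowest located minimum at ωB97M-V/def2-TZVP//B3LYP-D3(BJ)/def2-SVP in the gas phase that comes to 44.0 kcal/mol. On the height of the climb, the blind forecast of 33.0 kcal/mol for the barrier in electronic energy above the reactant at its lowest located minimum at ωB97M-V/def2-TZVP//B3LYP-D3(BJ)/def2-SVP in the gas phase came out 11.0 kcal/mol too low.

The same saddle point and minima can be evaluated with other functionals and basis sets. On the geometries optimised at B3LYP-D3(BJ)/def2-SVP, the saddle point's and those of the minima on both sides, the barrier in electronic energy above the reactant at its lowest located minimum in the gas phase comes to 46.4 kcal/mol at B3LYP-D3(BJ)/def2-SVP, 44.5 kcal/mol at B3LYP-D3(BJ)/6-31G(d), 45.8 kcal/mol at M06-2X/6-31G(d), 54.3 kcal/mol at PBE0-D3(BJ)/def2-SVP and 44.0 kcal/mol at ωB97M-V/def2-TZVP. Keeping the functional and changing the basis set, in electronic energy in the gas phase, the change from B3LYP-D3(BJ)/def2-SVP to B3LYP-D3(BJ)/6-31G(d)//B3LYP-D3(BJ)/def2-SVP lowers the barrier, counted from the reactant at its lowest located minimum, by 1.9 kcal/mol. With a change of both functional and basis set, in electronic energy in the gas phase, the change from B3LYP-D3(BJ)/def2-SVP to M06-2X/6-31G(d)//B3LYP-D3(BJ)/def2-SVP moves the barrier, counted from the reactant at its lowest located minimum, by 0.6 kcal/mol, which counts as about the same. For a change of functional alone, in electronic energy in the gas phase, the change from B3LYP-D3(BJ)/def2-SVP to PBE0-D3(BJ)/def2-SVP//B3LYP-D3(BJ)/def2-SVP raises the barrier, counted from the reactant at its lowest located minimum, by 7.9 kcal/mol.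

What remains is where the step leads. The step shows a reaction energy in electronic energy between the minima at the two ends of the path at ωB97M-V/def2-TZVP//B3LYP-D3(BJ)/def2-SVP in the gas phase that comes to 29.8 kcal/mol. The same path has a reaction energy in electronic energy between the minima at the two ends of the path at B3LYP-D3(BJ)/def2-SVP in the gas phase that comes to 39.6 kcal/mol. The separated molecules give a reaction energy in electronic energy between the separate, relaxed molecules of the two sides at ωB97M-V/def2-TZVP//B3LYP-D3(BJ)/def2-SVP in the gas phase that comes to 31.0 kcal/mol. The blind forecast of 8.0 kcal/mol for the reaction energy in electronic energy between the separate, relaxed molecules of the two sides at ωB97M-V/def2-TZVP//B3LYP-D3(BJ)/def2-SVP in the gas phase came out 23.0 kcal/mol too low.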